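The bonds to be made and broken are named by the labels on the reacting atoms in the reaction as drawn, `Fc1ccccc1[C:4]#[N+:5][O-:8].COC(=O)[C:7]#[C:2]C(F)(F)F>>COC(=O)[c:7]1[c:4](-c2ccccc2F)[n:5][o:8][c:2]1C(F)(F)F`. The step drawn here, read from left to right, is a 1,3-dipolar cycloaddition of a nitrile oxide to an alkyne.

Two bonds form, C4-C7 and O8-C2, and each joins an atom of one molecule to an atom of the other. The drawn structures show no bond that breaks outright among C4, N5, O8, C7 and C2. They show a change at two triple bonds instead. C4-N5 is drawn as a triple bond on the left and as a bond of the new ring on the right. C7-C2 is likewise drawn as a triple bond on the left and as a ring bond on the right. The link between N5 and O8 is present on both sides of the drawing.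

The nitrile oxide, `[O-:8][N+:5]#[C:4]c1ccccc1F`, is the chain C4, N5, O8, with a formal positive charge on N5 and a formal negative charge on O8. C4 carries a benzene ring, and that ring has a fluorine atom on the carbon next to its point of attachment. The alkyne, `COC(=O)[C:7]#[C:2]C(F)(F)F`, has a substituent at each end and no hydrogen on either. C7 carries the carbonyl carbon of a methyl ester, and C2 carries a trifluoromethyl group.

The product, `COC(=O)[c:7]1[c:4](-c2ccccc2F)[n:5][o:8][c:2]1C(F)(F)F`, is an isoxazole with a ring of five atoms. Going round that ring, C4 is bonded to N5, N5 to O8, O8 to C2, C2 to C7, and C7 back to C4. All three substituents stay where they stood: the fluorophenyl group on C4, the ester group on C7 and the trifluoromethyl group on C2. The ester-bearing C7 therefore stands between the two other substituted ring carbons, and no ring carbon bears hydrogen. The drawing thus joins the carbon of the nitrile oxide to the ester-bearing end of the alkyne, and the oxygen to the end with the trifluoromethyl group.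

At the saddle point the reacting atoms form a ring of five atoms. How far along its path does that saddle point lie?

A bond's progress is the share made of its change in Wiberg bond order from end to end of the path; the energies, electronic, in the gas phase, at B3LYP-D3(BJ)/def2-SVP, count from the complex of the two partners. The step has a barrier of 12.9 kcal/mol and a reaction energy of -72.3 kcal/mol. The saddle point has C4-C7 at 2.28 Å (bond order 0.23) and O8-C2 at 2.13 Å (bond order 0.26). The 118 steps of its class, computed alike, have a median of 18% for how far the two forming bonds have come at the saddle point, and eight of ten lie between 16% and 20%; here it is 20% on the mean: this step lies at the upper edge of that span, within a point of its end. Halved at the median of their reaction energies, -76.2 kcal/mol, these steps show a median of 17% at the saddle points of the more downhill half and of 19% in the other half: in this class the bonds have come less far at the saddle points of the more downhill steps; this step is of the less downhill half. The 87 classes computed alike, cut in three by their median reaction energies: in the most downhill third (-107.9 kcal/mol to -31.5 kcal/mol) the classes' saddle points lie at a median of 27%, in the middle third at 39%, in the third at the uphill end (-9.5 kcal/mol to +39.7 kcal/mol) at 51%; this step's class, at -76.2 kcal/mol, is of the first third; for related steps textbooks know this direction, the more downhill the earlier the saddle point, as the Hammond postulate. A next step of this step's class has 2 points to allow for around the class's median: eight of ten or more of its steps keep within that; less far the more downhill that next step is.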